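`CC(C)(C)c1cccc([S@H+:6][SiH2-:4])c1`

The bonds to be made and broken are Si4-H6, which forms, and S6-H6, which breaks, in the reaction `CC(C)(C)c1cccc([S@H+:6][SiH2-:4])c1>>CC(C)(C)c1cccc([S:6][SiH3:4])c1`. As drawn, from left to right, this step is a shift of a hydrogen from sulfur to silicon in the Lewis adduct of a silylene with a single thiol molecule, the second half of the insertion into the S-H bond, computed in the gas phase. The reactant `CC(C)(C)c1cccc([SH+:6][SiH2-:4])c1` carries both of its formal charges on the reacting atoms: a positive one on S6 and a negative one on Si4. S6 has three partners, namely H6, Si4 and a carbon of the benzene ring, and it is drawn as a stereocentre. H6 is the one hydrogen on S6. Si4 also has three partners: S6 and two unnamed hydrogens. The benzene ring bears a tert-butyl group meta to the sulfur-bearing carbon. The product `CC(C)(C)c1cccc([S:6][SiH3:4])c1` is a neutral molecule whose atoms all stand without formal charge. Its S6 has two partners, Si4 and the ring carbon. H6 has passed to Si4, which has four partners in the product: S6, the former H6 and the two unnamed hydrogens. Each barrier stands above the reactant at its lowest located minimum; the barriers told here are electronic energies, all at B3LYP-D3(BJ)/def2-SVP; nothing was optimised in a solvent model: the gas-phase geometries are kept, and the energy in such a model is computed on them as they are. For this step the calculation gives a barrier of 12.9 kcal/mol in the gas phase and of 14.9 kcal/mol in a conductor-like polarizable continuum model of toluene: the change of medium shifts the barrier by +2.0 kcal/mol. Among the steps counted for the class, 141 in all, the median of the shifts is +2.0 kcal/mol, and +1.5 kcal/mol to +2.4 kcal/mol is the span of eight in ten; this step is one of the counted; it lies within that span. If a further step of this class is in question, the estimate of the barrier in the conductor-like model of toluene is the value in the gas phase plus 2.0 kcal/mol, in most cases within 0.5 kcal/mol, the farthest that the span runs from its median; such a margin leaves the continuum model's own error aside. Put to this step, the rule gives 12.9 kcal/mol plus 2.0 kcal/mol, or 14.9 kcal/mol: to the tenth the barrier computed in the conductor-like model of toluene; the barrier in the gas phase, left as it is, lies 2.0 kcal/mol from the value computed in the conductor-like model of toluene.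

How often such an estimate holds was counted on some computed cases of the class; for further cases it may hold less often.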